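`C[Si](C)(C)[C@H:3]1[CH:9]=[CH:4][O:7]1>>C[Si](C)(C)/[CH:3]=[CH:9]/[CH:4]=[O:7]`

`FC(F)(F)O[C@H:3]1[CH:9]=[CH:4][O:7]1>>FC(F)(F)O/[CH:3]=[CH:9]/[CH:4]=[O:7]`

The two reactions shown share their class: either one, taken from left to right as drawn, is a four-electron ring opening of a 2H-oxete.

The single change between the two structures is the group on C3: the trimethylsilyl member has a trimethylsilyl group there, and the trifluoromethoxy member has a trifluoromethoxy group, joined through its oxygen. On the left-hand side of each reaction stands a four-membered ring with one oxygen in it. The ring is made up of C3, C9, C4 and O7. The right-hand side of each reaction is an open chain that ends in an aldehyde. O7-C3 breaks, so the ring opens. C9-C3 rises to a double bond, O7-C4 rises to a double bond, and C4-C9 drops to a single bond. On the left-hand side the changed group is bonded directly to C3, an atom of the bond that breaks. On the right-hand side it is bonded to the same atom, now one end of the new double bond C9-C3.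

Both reaction energies are defined alike: the difference between the reactant and the product, each at its lowest located minimum, with the left-hand side subtracted; structures are not part of the comparison: reactants and products are those optimised at B3LYP-D3(BJ)/def2-SVP for both levels; a difference of 1.0 kcal/mol or less is too close to call; above that, the lower reaction energy is the more negative or less positive one; what is compared throughout is the electronic reaction energy in the gas phase.

For the reaction energy at B3LYP-D3(BJ)/def2-SVP the calculation returns -30.5 kcal/mol for the trimethylsilyl member and -28.1 kcal/mol for the trifluoromethoxy member; the two differ by 2.4 kcal/mol, with the trimethylsilyl member the lower.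

The trimethylsilyl member has a reaction energy of -32.6 kcal/mol at B3LYP-D3(BJ)/def2-TZVP, the trifluoromethoxy member one of -29.1 kcal/mol, so that the trimethylsilyl member lies 3.5 kcal/mol lower.

The difference, the trifluoromethoxy member's reaction energy less the trimethylsilyl member's, is itself a reaction energy: that of a formal exchange, the trifluoromethoxy member's reaction run forwards and the trimethylsilyl member's run backwards.

Putting B3LYP-D3(BJ)/def2-TZVP in place of B3LYP-D3(BJ)/def2-SVP shifts the trimethylsilyl member's reaction energy by -2.1 kcal/mol and the trifluoromethoxy member's by -1.0 kcal/mol; with its sign, the difference is +2.4 kcal/mol before and +3.5 kcal/mol after the change, 1.1 kcal/mol apart.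

For 368 pairs from 264 reactions of the class, signs aside, the median is 0.9 kcal/mol for a reaction energy's shift and 0.6 kcal/mol for a difference's change, and 1.2 kcal/mol bounds the change in eight pairs out of ten; a lower member is named at B3LYP-D3(BJ)/def2-SVP in 303 pairs; at B3LYP-D3(BJ)/def2-TZVP that member stays lower in 286, gives way in none, and the call is too close in 17; that count includes this pair.

Given a further pair from this class, take the difference as it stands at B3LYP-D3(BJ)/def2-SVP and use that value at B3LYP-D3(BJ)/def2-TZVP: eight pairs out of ten stay within 1.2 kcal/mol; of the 303 ranked pairs the ranking survives in 286; one reaction energy alone shifts by 0.9 kcal/mol in the median, more than the 0.6 kcal/mol of a difference but short of double; the accuracy of either level is not what these counts test.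

The rule, applied to this pair, misses by 1.1 kcal/mol, within the 1.2 kcal/mol allowed; and the trimethylsilyl member keeps the lower reaction energy from B3LYP-D3(BJ)/def2-SVP to B3LYP-D3(BJ)/def2-TZVP.

How often such an estimate holds was counted on some computed cases of the class; for further cases it may hold less often.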